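The bonds to be made and broken can be read by their atom labels from the reaction as drawn: `C/[N+:2]([CH2-:1])=[CH:3]/C#N.C[C:5]#[C:6]C#N>>C[N:2]1[CH2:1][C:6](C#N)=[C:5](C)[C@H:3]1C#N`. The step drawn here, read from left to right, is a 1,3-dipolar cycloaddition of an azomethine ylide to an alkyne. Two bonds have to be made, C3-C5 and C1-C6, each between two carbon atoms. None has to break outright: no atom or group leaves, and every atom of the two reactants is still present in the product. C5-C6 gives up bond order, from the triple bond of the alkyne to a double bond in the product.

The ylide `[CH2-:1]/[N+:2](C)=[CH:3]\C#N` is neutral overall, with its two formal charges on neighbouring atoms. C1 is a methylene end with two hydrogens and the negative charge. N2 carries the positive charge and a methyl group, and it is drawn with a double bond to C3. C3 bears one hydrogen and a cyano group. The alkyne `C[C:5]#[C:6]C#N` has two different ends: C5 bears a methyl group and C6 bears a cyano group. The pairing as drawn therefore joins the methylene end C1 to the cyano-bearing C6, and the cyano-bearing C3 to the methyl-bearing C5.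

What is new in the product `C[C:5]1=[C:6](C#N)[CH2:1][N:2](C)[C@@H:3]1C#N` is a five-membered ring, made up of N2, C1, C6, C5 and C3. N2 has lost its formal charge and now bears three single bonds, and C3 has become a stereocentre, drawn with one set handedness.

The geometries come from B3LYP-D3(BJ)/def2-SVP; the barriers, electronic energies in the gas phase, count from the complex of the two partners. The two molecules first bind to a complex that lies 9.1 kcal/mol below them at M06-2X/def2-TZVP; from the separated molecules the saddle point stands at 1.4 kcal/mol: the barriers here count from the complex, where the climb starts. 10.5 kcal/mol at M06-2X/def2-TZVP, 10.1 kcal/mol at ωB97M-V/def2-TZVP: this step's barrier moves by -0.4 kcal/mol between the two. The class's own record, 137 steps computed alike: a median move of -0.5 kcal/mol, eight of ten from -0.9 kcal/mol to -0.2 kcal/mol: this step lies inside that span. What to allow for on a next step of this class computed alike: 0.4 kcal/mol around the barrier at M06-2X/def2-TZVP with the class's median added, as in eight of ten or more of these steps. For this step too the sum came within the allowance: 10.0 kcal/mol, 0.1 kcal/mol from its barrier at ωB97M-V/def2-TZVP; taken as it is, the barrier at M06-2X/def2-TZVP misses that at ωB97M-V/def2-TZVP by 0.4 kcal/mol; this step is itself among the 137 steps counted.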